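To get from left to right across `FC(F)(F)/[CH:1]=[CH:6]/[CH:3]=[CH2:7].CO/[CH:9]=[CH:8]/C#N>>CO[C@H:9]1[C@H:1](C(F)(F)F)[CH:6]=[CH:3][CH2:7][C@@H:8]1C#N`, two bonds have to be made, C7-C8 and C1-C9. No bond has to break outright, but the drawn double bonds have to move: C6-C1, C7-C3 and C8-C9 each drop to a single bond, and C3-C6 rises to a double bond. The product is a six-membered ring of C1, C6, C3, C7, C8 and C9, with the trifluoromethyl group on C1, the methoxy group on C9 and the cyano group on C8. The step drawn here, read from left to right, is a Diels-Alder reaction.

Anyone planning this step has plain questions. How high is the barrier? What does the reaction energy come to? How far do those two numbers differ from one level of theory to the next?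

The structures come from B3LYP-D3(BJ)/def2-SVP: the saddle point and the minima on both sides were optimised there, and each other level here is a single point on those structures. At the saddle point the reacting atoms form a ring of six atoms, and the shape is endo, with the cyano group as the reference group. What follows is electronic energy at B3LYP-D3(BJ)/def2-SVP in the gas phase, with each barrier counted from the separated molecules, wherever nothing else is named. The calculation gives the step a 17.5 kcal/mol barrier at B3LYP-D3(BJ)/def2-SVP in the gas phase, in electronic energy, above the separated molecules. Comparing product and reactants, it finds a reaction energy of -38.4 kcal/mol at B3LYP-D3(BJ)/def2-SVP in the gas phase, in electronic energy, between the separate, relaxed molecules of the two sides.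

Now keep the functional and change the basis set. Computed that way, the step carries a 23.1 kcal/mol barrier at B3LYP-D3(BJ)/def2-TZVP//B3LYP-D3(BJ)/def2-SVP in the gas phase, in electronic energy, above the separated molecules. The two sides of the reaction stand at a reaction energy of -29.7 kcal/mol at B3LYP-D3(BJ)/def2-TZVP//B3LYP-D3(BJ)/def2-SVP in the gas phase, in electronic energy, between the separate, relaxed molecules of the two sides. In electronic energy in the gas phase, the change from B3LYP-D3(BJ)/def2-SVP to B3LYP-D3(BJ)/def2-TZVP//B3LYP-D3(BJ)/def2-SVP raises the barrier, counted from the separated molecules, by 5.6 kcal/mol.

Next, keep that basis set and change the functional. For this step the calculation now has a 20.3 kcal/mol barrier at PBE0-D3(BJ)/def2-TZVP//B3LYP-D3(BJ)/def2-SVP in the gas phase, in electronic energy, above the separated molecules. Product against reactants comes to a reaction energy of -40.6 kcal/mol at PBE0-D3(BJ)/def2-TZVP//B3LYP-D3(BJ)/def2-SVP in the gas phase, in electronic energy, between the separate, relaxed molecules of the two sides. In electronic energy in the gas phase, the change from B3LYP-D3(BJ)/def2-SVP to PBE0-D3(BJ)/def2-TZVP//B3LYP-D3(BJ)/def2-SVP raises the barrier, counted from the separated molecules, by 2.8 kcal/mol.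

The remaining level changes functional and basis set at once. Here the step carries a 21.5 kcal/mol barrier at M06-2X/6-311+G(d,p)//B3LYP-D3(BJ)/def2-SVP in the gas phase, in electronic energy, above the separated molecules. The two sides of the reaction stand at a reaction energy of -41.4 kcal/mol at M06-2X/6-311+G(d,p)//B3LYP-D3(BJ)/def2-SVP in the gas phase, in electronic energy, between the separate, relaxed molecules of the two sides. In electronic energy in the gas phase, the change from B3LYP-D3(BJ)/def2-SVP to M06-2X/6-311+G(d,p)//B3LYP-D3(BJ)/def2-SVP raises the barrier, counted from the separated molecules, by 4.0 kcal/mol.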